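`CCC[C:7]1=[C:5](C#N)[C:9](=[O:3])[C:6](=[O:10])[O:1]1>>CCC[C:7]([C:5](C#N)=[C:9]=[O:3])=[O:1].[C-:6]#[O+:10]`

`N#C[C:5]1=[C:7](c2ccc(F)cc2)[O:1][C:6](=[O:10])[C:9]1=[O:3]>>N#C[C:5]([C:7](c1ccc(F)cc1)=[O:1])=[C:9]=[O:3].[C-:6]#[O+:10]`

Each of the two reactions drawn here, read from left to right, is a loss of carbon monoxide from a furan-2,3-dione to an alpha-oxoketene.

What stays the same in both reactions is the whole reacting framework, and the propyl member and the 4-fluorophenyl member can be described together. Each reactant holds a five-membered ring of one oxygen and four carbons. O1 links C7 to C6; C6 carries O10 as a carbonyl group and is bonded to C9; C9 carries O3 as a second carbonyl group and is bonded to C5; C5 bears the cyano group and is joined to C7 by a double bond. Two bonds break, O1-C6 and C6-C9, and the drawing shows no bond between atoms that were unbonded. Of the ring bonds that remain, O1-C7 rises to a double bond, C5-C7 drops to a single bond, and C5-C9 rises to a double bond; outside the ring, C6-O10 rises to a triple bond. The one group that is changed stands on C7: a propyl chain in the propyl member, a 4-fluorophenyl ring in the 4-fluorophenyl member. C7 keeps its three neighbours as drawn, and the group therefore sits on an atom that neither gains nor loses a bond, next to O1, which loses one. The products are carbon monoxide, made up of C6 and O10, and an open-chain alpha-oxoketene in which C5 bears the cyano group, the ketene carbon C9 with O3, and the carbonyl carbon C7 with the changed group.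

Electronic energy and the gas phase apply to every barrier here; a barrier means, for both members, the height above the reactant at its lowest located minimum; both levels use one set of geometries, optimised at B3LYP-D3(BJ)/def2-SVP; at 1.0 kcal/mol or less a gap counts as too close to call.

The barriers at M06-2X/def2-TZVP are 27.7 kcal/mol for the propyl member and 30.6 kcal/mol for the 4-fluorophenyl member: the propyl member has the lower barrier, by 2.9 kcal/mol.

At ωB97M-V/def2-TZVP one finds a barrier of 27.0 kcal/mol for the propyl member and of 29.3 kcal/mol for the 4-fluorophenyl member, a gap of 2.3 kcal/mol with the propyl member as the lower.

With the change of level the propyl member's barrier moves by -0.7 kcal/mol and the 4-fluorophenyl member's by -1.3 kcal/mol; the 4-fluorophenyl member's barrier less the propyl member's makes a gap of +2.9 kcal/mol before the change and of +2.3 kcal/mol after, a move of 0.6 kcal/mol.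

Across 365 counted pairs of 258 reactions in this class, a barrier's move has a median size of 1.2 kcal/mol, a gap's move one of 0.2 kcal/mol, and eight of ten gaps move by no more than 0.6 kcal/mol; counted over the 208 pairs whose gap is called at M06-2X/def2-TZVP: the same order at ωB97M-V/def2-TZVP in 196, the other order in none, too close to call in 12; this pair is one of those counted.

When a further pair of the class is taken up, take the gap at M06-2X/def2-TZVP as the estimate of the gap at ωB97M-V/def2-TZVP, usually to within 0.6 kcal/mol; the barriers themselves move at least twice as far: 1.2 kcal/mol in the median against 0.2 kcal/mol; none of these numbers says how accurate either level is.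

For this pair the gap's move is 0.6 kcal/mol: within the 0.6 kcal/mol that covers eight cases of ten; and the order stands: the lower barrier is the propyl member's at M06-2X/def2-TZVP and at ωB97M-V/def2-TZVP.

How often such an estimate holds was counted on some computed cases of the class; for further cases it may hold less often.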